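Two bonds have to be made in the step `CCOC(=O)[C:9]#[N+:5][S-:2].CN(C)[C:7]#[N:8]>>CCOC(=O)[c:9]1[n:5][s:2][c:7](N(C)C)[n:8]1`: C9-N8 and S2-C7. No bond has to be broken outright. The connections C9-N5 and N8-C7 stay in place, yet both are drawn triple on the left and belong to a ring on the right. The step drawn here, read from left to right, is a 1,3-dipolar cycloaddition of a nitrile sulfide to a cyano group.

On the left stand two separate molecules. In the nitrile sulfide, C9 carries the ethyl ester group and is joined to N5, which bears a formal positive charge; N5 is joined to S2, which bears a formal negative charge. In the other partner, C7 carries the dimethylamino group and is joined to N8. The two ends of the nitrile sulfide, C9 and S2, are the atoms that take up the cyano group: C9 binds N8, and S2 binds C7.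

The drawn product holds a five-membered ring. Around it the atoms run S2, N5, C9, N8, C7 and back to S2, with the ester group still on C9 and the dimethylamino group still on C7. Both new bonds belong to that ring, and the drawing leaves open how the path reaches it. For that the calculation has to speak.

Unless something else is named, barriers are counted from the complex of the two partners and given in electronic energy, in the gas phase, at B3LYP-D3(BJ)/def2-SVP. By bond order is meant the Wiberg bond order in the IAO basis, by charge the IAO charge.

Where does the transition state lie? 24% of the stretch of the path in which the bonds change lies before the transition state. Two pairs of atoms deserve attention at this place, C9 with N8 and S2 with C7: once 24% of the stretch of the path in which the bonds change lies behind, the electronic energy at B3LYP-D3(BJ)/def2-SVP in the gas phase has come to 13.0 kcal/mol above the complex of the two partners; C9-N8 measures 1.93 Å (bond order 0.38), S2-C7 measures 3.07 Å (0.11).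

How high is the barrier of the step? The calculation arrives at a barrier that comes to 13.0 kcal/mol above the complex of the two partners, in electronic energy at B3LYP-D3(BJ)/def2-SVP in the gas phase. Beside it stands a barrier that comes to 14.6 kcal/mol above the complex of the two partners, in electronic energy at ωB97M-V/def2-TZVP//B3LYP-D3(BJ)/def2-SVP in the gas phase.

How far have the bond changes come at the transition state? Judged by how far the bond changes have come at the transition state, 20% on average (under 40% early, over 60% late), the transition state is early; the per cent of the stretch says where it lies on the way, which is another measure. And which of the two new bonds has come further there? At the transition state, S2-C7 is less advanced than C9-N8.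

Do C9-N8 and S2-C7 change together or one after the other? Along the path S2-C7 lags behind C9-N8. In terms of progress, C9-N8 has made half of its change by 35% of the stretch of the path in which the bonds change, while S2-C7 has made half of its change by 68% of that stretch. The path has a single stage.

Again the atoms to read are C9 with N8 and S2 with C7: once 99% of the stretch of the path in which the bonds change lies behind, the electronic energy at B3LYP-D3(BJ)/def2-SVP in the gas phase has come to 34.8 kcal/mol below the complex of the two partners; C9-N8 measures 1.38 Å (bond order 1.21), S2-C7 measures 1.89 Å (1.00). At 99% of that stretch the path is not yet at its end: the energy there lies 15.4 kcal/mol above the minimum at the product end of the path. The calculation gives a -50.2 kcal/mol reaction energy between the minima at the two ends of the path, in electronic energy at B3LYP-D3(BJ)/def2-SVP in the gas phase. For steps of this kind the more reliable ωB97M-V/def2-TZVP puts the reaction energy about 8 kcal/mol lower than B3LYP-D3(BJ)/def2-SVP does, which would make it about -58 kcal/mol for this step.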